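In `CC(=O)[C:9]#[N+:2][O-:4]` the dipole carbon C9 carries an acetyl group and is joined through N2 to the terminal oxygen O4, which bears the formal negative charge. In `[CH2:1]=[CH:5]C=O` the alkene carbon C5 carries the aldehyde group, while C1 is an unsubstituted methylene end. To reach `CC(=O)[C:9]1=[N:2][O:4][CH2:1][C@H:5]1C=O`, C9-C5 forms and O4-C1 forms, and the reacting atoms close a ring of five atoms at the transition state.

The forecaster reasoned that the acetyl group should pull the frontier orbitals of the dipole down. It reasoned that the aldehyde should do likewise for the alkene, so that the pairing would be mismatched in both directions and the barrier would be pushed up. Against this, the forecaster argued that the dipole should be highly reactive and that little would stand in the way at the methylene end. For the reaction energy, the forecaster thought that trading two pi bonds for two sigma bonds in an unstrained ring should release much energy, and that the acetyl group would stay conjugated with the remaining double bond.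

For the energies, the level is ωB97M-V/def2-TZVP//B3LYP-D3(BJ)/def2-SVP in the gas phase and the energies are given in electronic energy, unless something else is named; a barrier is counted from the separated molecules. The saddle point lies at a barrier of 10.2 kcal/mol in electronic energy above the separated molecules at ωB97M-V/def2-TZVP//B3LYP-D3(BJ)/def2-SVP in the gas phase. On the height of the climb, the blind forecast of 13.0 kcal/mol for the barrier in electronic energy above the separated molecules at ωB97M-V/def2-TZVP//B3LYP-D3(BJ)/def2-SVP in the gas phase came out 2.8 kcal/mol too high. The product side gives a reaction energy of -50.6 kcal/mol in electronic energy between the separate, relaxed molecules of the two sides at ωB97M-V/def2-TZVP//B3LYP-D3(BJ)/def2-SVP in the gas phase. The blind forecast of -45.0 kcal/mol for the reaction energy in electronic energy between the separate, relaxed molecules of the two sides at ωB97M-V/def2-TZVP//B3LYP-D3(BJ)/def2-SVP in the gas phase came out 5.6 kcal/mol too high.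

The same saddle point then takes other values as the kind of energy changes. As a start, going from electronic energy to electronic energy with zero-point energy at B3LYP-D3(BJ)/def2-SVP in the gas phase raises the barrier, counted from the separated molecules, by 1.3 kcal/mol. The enthalpy of activation is the difference in enthalpy between the transition state and the chosen starting point, thermal energy of the vibrations, rotations and translations included. For this kind, going from electronic energy to enthalpy at B3LYP-D3(BJ)/def2-SVP in the gas phase moves the barrier, counted from the separated molecules, by 0.4 kcal/mol, which counts as about the same. With free energy, going from electronic energy to free energy (harmonic, 1 atm) at B3LYP-D3(BJ)/def2-SVP in the gas phase raises the barrier, counted from the separated molecules, by 14.7 kcal/mol. Treating the low modes separately leaves a barrier of 24.9 kcal/mol in free energy (low modes after Grimme, 1 atm) above the separated molecules at ωB97M-V/def2-TZVP//B3LYP-D3(BJ)/def2-SVP in the gas phase. Changing the standard state yields a barrier of 23.0 kcal/mol in free energy (low modes after Grimme, 1 M) above the separated molecules at ωB97M-V/def2-TZVP//B3LYP-D3(BJ)/def2-SVP in the gas phase.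

There remains the starting point of the count. The two partners form a complex, and from it the calculation finds a barrier of 15.7 kcal/mol in electronic energy above the complex of the two partners at ωB97M-V/def2-TZVP//B3LYP-D3(BJ)/def2-SVP in the gas phase.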